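`CO/[CH:7]=[CH:8]/[C:1](C)=[CH:2]\[CH3:3]`

Student: How does H3 get from C3 over to C7 in this molecule, and how high is the climb?

Tutor: Let us read the drawing together, group by group: `CO/[CH:7]=[CH:8]/[C:1](C)=[CH:2]\[CH3:3]>>CO[CH2:7]/[CH:8]=[C:1](/C)[CH:2]=[CH2:3]`. A methoxy group sits on C7, and C7 is double-bonded to C8. C8 is joined to C1, which carries a methyl group and is double-bonded to C2. C2 is joined to C3, a methyl carbon, and C3 holds H3. So the chain runs C3, C2, C1, C8, C7, with the oxygen at the C7 end and H3 at the C3 end. What must change can be read off the same drawing. H3-C3 breaks and H3-C7 forms. C3-C2 rises to a double bond and C1-C8 rises to a double bond, while C2-C1 drops to a single bond and C8-C7 drops to a single bond. As drawn, from left to right, this step is a [1,5]-sigmatropic hydrogen shift.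

Before we open the calculation, think of a forecaster with only these structures in hand. The forecaster reasoned that no intermediate was possible. It expected H3 to loosen from C3 while it bound to C7, so the path should run in one stage over a single transition state. The forecaster reasoned that the cost would lie in sharing the hydrogen between two carbons, and it expected a barrier close to that of a plain substituted pentadiene. The forecaster concluded that the transition state would be central. It judged that the H3-C3 change should come marginally earlier than the H3-C7 change.

Now to the calculation. The level is B3LYP-D3(BJ)/def2-SVP in the gas phase, the energies are given in electronic energy and a barrier is counted from the minimum at the reactant end of the path, unless something else is named. By bond order is meant the Wiberg bond order in the IAO basis, by charge the IAO charge. Keep your eye on the two bonds at H3: once 4% of the stretch of the path in which the bonds change lies behind, the electronic energy at B3LYP-D3(BJ)/def2-SVP in the gas phase has come to 17.8 kcal/mol above the minimum at the reactant end of the path; H3-C7 measures 1.99 Å (bond order 0.05), H3-C3 measures 1.11 Å (0.89).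

Where does the transition state lie? The transition state lies at 50% of the stretch of the path in which the bonds change. The blind forecast that the transition state would be central holds: early or late is judged here by the bond orders: on average the two forming and breaking bonds have come 53% of their way at the transition state (early under 40%, late over 60%), which makes it central; the place on the way, in per cent of the stretch, is a second measure.

How do H3-C3 and H3-C7 stand against each other along the path? H3-C3 and H3-C7 are about equally far along at the transition state. H3-C3 has made half of its change by 48% of the stretch of the path in which the bonds change, and H3-C7 has made half of its change by 50% of that stretch. The blind forecast that H3-C3 would change before H3-C7 along the path stays open: the calculation does not settle it.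

How high is the climb to that saddle point? The calculation gives a barrier of 41.3 kcal/mol in electronic energy above the minimum at the reactant end of the path at ωB97M-V/def2-TZVP//B3LYP-D3(BJ)/def2-SVP in the gas phase. Beside it stands a barrier of 37.4 kcal/mol in electronic energy above the minimum at the reactant end of the path at B3LYP-D3(BJ)/def2-SVP in the gas phase. The blind forecast of 34.0 kcal/mol for the barrier in electronic energy above the minimum at the reactant end of the path at B3LYP-D3(BJ)/def2-SVP in the gas phase lies 3.4 kcal/mol under the calculated value.

Then return to H3-C7 and H3-C3: once 94% of the stretch of the path in which the bonds change lies behind, the electronic energy at B3LYP-D3(BJ)/def2-SVP in the gas phase has come to 22.7 kcal/mol above the minimum at the reactant end of the path; H3-C7 measures 1.11 Å (bond order 0.87), H3-C3 measures 1.96 Å (0.06). From the point at 94% of that stretch the energy has 14.2 kcal/mol yet to fall to the minimum at the product end of the path. The step as a whole carries an 8.5 kcal/mol reaction energy in electronic energy between the minima at the two ends of the path at B3LYP-D3(BJ)/def2-SVP in the gas phase. The blind forecast that the path would run in one stage holds: along the path the bonds change in one stage.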